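Question: for the cycloaddition of `[CH2:3]=[CH:4]/[CH:6]=[CH:1]/Br` with `CC(=O)/[CH:9]=[CH:5]/Cl`, how high is the barrier at each level applied to one set of optimised structures?

At the saddle point the reacting atoms C1, C6, C4, C3, C9 and C5 form a ring of six atoms. With labels the step is `Br/[CH:1]=[CH:6]/[CH:4]=[CH2:3].CC(=O)/[CH:9]=[CH:5]/Cl>>CC(=O)[C@H:9]1[CH2:3][CH:4]=[CH:6][C@H:1](Br)[C@@H:5]1Cl`. Four of these atoms belong to the diene `Br/[CH:1]=[CH:6]/[CH:4]=[CH2:3]`, which carries bromine on C1 and ends in a methylene group at C3. The other two belong to `CC(=O)/[CH:9]=[CH:5]/Cl`, where C9 bears the acetyl group and C5 bears chlorine. Reading the product `CC(=O)[C@H:9]1[CH2:3][CH:4]=[CH:6][C@H:1](Br)[C@@H:5]1Cl` against the two starting molecules gives the bond changes. C3-C9 forms and C1-C5 forms, so a cyclohexene closes. C3-C4 drops to a single bond, C6-C1 drops to a single bond, and C9-C5 drops to a single bond. C4-C6 rises to a double bond. The diene reacts in its s-cis form, and the approach treated is the exo one. In the product, C9, C5 and C1 are stereocentres that bear the acetyl group, chlorine and bromine.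

The saddle point and the minima on both sides were optimised at B3LYP-D3(BJ)/def2-SVP in the gas phase; every other level is a single point on those structures. Two things are open. How high is the barrier at the level of the geometries, and what energy does ring closure set free? How does each further level place the same two quantities?

A convention comes before the energies: what follows is electronic energy at B3LYP-D3(BJ)/def2-SVP in the gas phase wherever nothing else is named, with each barrier counted from the separated molecules. For the climb to the saddle point the calculation finds a barrier of 11.2 kcal/mol in electronic energy above the separated molecules at B3LYP-D3(BJ)/def2-SVP in the gas phase. Across the whole step it comes to a -47.4 kcal/mol reaction energy in electronic energy between the separate, relaxed molecules of the two sides at B3LYP-D3(BJ)/def2-SVP in the gas phase.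

Now the single points, one level after another. The next level yields a barrier of 16.9 kcal/mol in electronic energy above the separated molecules at M06-2X/def2-TZVP//B3LYP-D3(BJ)/def2-SVP in the gas phase. As for the shift, set against B3LYP-D3(BJ)/def2-SVP, M06-2X/def2-TZVP//B3LYP-D3(BJ)/def2-SVP raises the barrier, counted from the separated molecules, by 5.7 kcal/mol, both in electronic energy in the gas phase. The step as a whole has a -45.5 kcal/mol reaction energy in electronic energy between the separate, relaxed molecules of the two sides at M06-2X/def2-TZVP//B3LYP-D3(BJ)/def2-SVP in the gas phase.

The third level returns a barrier of 12.6 kcal/mol in electronic energy above the separated molecules at PBE0-D3(BJ)/def2-TZVP//B3LYP-D3(BJ)/def2-SVP in the gas phase. Here, set against B3LYP-D3(BJ)/def2-SVP, PBE0-D3(BJ)/def2-TZVP//B3LYP-D3(BJ)/def2-SVP raises the barrier, counted from the separated molecules, by 1.4 kcal/mol, both in electronic energy in the gas phase. Beside it stands a -49.5 kcal/mol reaction energy in electronic energy between the separate, relaxed molecules of the two sides at PBE0-D3(BJ)/def2-TZVP//B3LYP-D3(BJ)/def2-SVP in the gas phase.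

The fourth level assigns the step a barrier of 17.5 kcal/mol in electronic energy above the separated molecules at ωB97M-V/def2-TZVP//B3LYP-D3(BJ)/def2-SVP in the gas phase. The energy of the step is a -48.2 kcal/mol reaction energy in electronic energy between the separate, relaxed molecules of the two sides at ωB97M-V/def2-TZVP//B3LYP-D3(BJ)/def2-SVP in the gas phase. For the shift of the barrier, set against B3LYP-D3(BJ)/def2-SVP, ωB97M-V/def2-TZVP//B3LYP-D3(BJ)/def2-SVP raises the barrier, counted from the separated molecules, by 6.2 kcal/mol, both in electronic energy in the gas phase.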